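Start with the two partners as drawn: `CC[C:5]#[N+:7][N-:6]C` and `CO[C:2](C)=[CH2:3]`. On the three-atom chain, C5 carries an ethyl group and N6 carries a methyl group. N7 sits between them, bears the positive formal charge and has no group of its own, while N6 bears the negative formal charge. On the alkene, C2 carries a methoxy group and a methyl group, and C3 is a bare methylene end.

What I want to know is which way round these two join. Each end of the chain can meet each end of the alkene, and that gives a fork. On the path with the substituted carbon at nitrogen, C5-C3 and N6-C2 form: `CC[C:5]#[N+:7][N-:6]C.CO[C:2](C)=[CH2:3]>>CC[C:5]1=[N:7][N:6](C)[C@:2](C)(OC)[CH2:3]1`. On the path with the substituted carbon at carbon, C5-C2 and N6-C3 form: `CC[C:5]#[N+:7][N-:6]C.CO[C:2](C)=[CH2:3]>>CC[C:5]1=[N:7][N:6](C)[CH2:3][C@:2]1(C)OC`. C2-C3 drops to a single bond and C5-N7 drops from a triple to a double bond on both paths, and each product holds a five-membered ring.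

The forecaster reasoned that C5 would be the electrophilic end of the chain and N6 the nucleophilic end. It thought that the methoxy group would push electron density onto C3, and that C2 could bear positive charge. The forecaster judged that joining C3 to C5 and C2 to N6 would match in charge and in orbital size. The forecaster reasoned that the methyl and methoxy groups on C2 would sit poorly beside the ethyl group of C5. The forecaster expected that the path with the substituted carbon at nitrogen would have the lower barrier, and it guessed a size for the gap.

The level is ωB97M-V/def2-TZVP//B3LYP-D3(BJ)/def2-SVP in the gas phase, the energies are given in electronic energy and a barrier is counted from the separated molecules, unless something else is named. On the two barriers, the blind forecast that the substituted carbon at nitrogen path would have the lower barrier holds: the barrier in electronic energy above the separated molecules at ωB97M-V/def2-TZVP//B3LYP-D3(BJ)/def2-SVP in the gas phase on the substituted carbon at carbon path, 11.5 kcal/mol, is higher than that on the substituted carbon at nitrogen path, 9.1 kcal/mol. The blind forecast of 4.0 kcal/mol for the gap by which the substituted carbon at nitrogen path would lie below the other, both barriers taken in electronic energy above the separated molecules at ωB97M-V/def2-TZVP//B3LYP-D3(BJ)/def2-SVP in the gas phase, came out 1.6 kcal/mol too large, which counts as a hit. The substituted carbon at nitrogen path is favoured over the substituted carbon at carbon path, of the paths computed, and the barrier in electronic energy above the separated molecules at ωB97M-V/def2-TZVP//B3LYP-D3(BJ)/def2-SVP in the gas phase of the substituted carbon at nitrogen path lies 2.4 kcal/mol below that of the substituted carbon at carbon path.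

What tells the two transition states apart? Both have the reacting atoms in a ring of five atoms, and the two routes differ in which end of the alkene meets which end of the chain. Charges are IAO charges and bond orders are Wiberg bond orders in the IAO basis, at B3LYP-D3(BJ)/def2-SVP.

How far have the new bonds come at the saddle point? On average the two forming bonds stand at 22% of their change in bond order at the transition state of the substituted carbon at nitrogen path. On the other route, on average the two forming bonds stand at 27% of their change in bond order at the transition state of the substituted carbon at carbon path. The transition state is early in both paths.

The next question is how evenly the two new bonds are being made. The synchronicity at the transition state of the substituted carbon at nitrogen path, 0.84, is smaller than that at the transition state of the substituted carbon at carbon path, 0.95.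

Now the charges, starting with the two ends of the chain. The charge on C5 at the transition state of the substituted carbon at carbon path, 0.02 e, and that at the transition state of the substituted carbon at nitrogen path, 0.02 e, are about the same. For the nitrogen end, the charge on N6 at the transition state of the substituted carbon at nitrogen path, -0.26 e, is more negative than that at the transition state of the substituted carbon at carbon path, -0.22 e. The alkene carbons come in two pairs. One pair is C2 with a charge of 0.23 e at the transition state of the substituted carbon at nitrogen path, beside C3 with a charge of -0.40 e. The other pair is C2 with a charge of 0.19 e at the transition state of the substituted carbon at carbon path, beside C3 with a charge of -0.36 e.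

Then come the two five-membered rings as products, each set against the starting molecules: the reaction energy in electronic energy between the separate, relaxed molecules of the two sides at ωB97M-V/def2-TZVP//B3LYP-D3(BJ)/def2-SVP in the gas phase on the substituted carbon at carbon path, -65.3 kcal/mol, is higher than that on the substituted carbon at nitrogen path, -69.8 kcal/mol.

The last comparison takes the two barriers from the geometry calculation itself: the barrier in electronic energy above the separated molecules at B3LYP-D3(BJ)/def2-SVP in the gas phase on the substituted carbon at carbon path, 7.2 kcal/mol, is higher than that on the substituted carbon at nitrogen path, 4.7 kcal/mol.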